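In `CC[C:2](=[O:9])/[CH:6]=[C:1](/C)[O:5][C:7](=O)N(C)C>>CC/[C:2]([O:9][C:7](=O)N(C)C)=[CH:6]/[C:1](C)=[O:5]`, O9-C7 has to form and O5-C7 has to break. Where does C7 go? It starts on O5 and ends on O9, taking its carbonyl oxygen and its dimethylamino nitrogen with it. The chain between the two oxygens has to change as well: C2-C6 rises to a double bond and C1-O5 rises to a double bond, while O9-C2 drops to a single bond and C6-C1 drops to a single bond.

As drawn, from left to right, this step is a 1,5-shift of an acyl group between the two oxygens of an enol ester of a 1,3-dicarbonyl compound.

That leaves you with two questions. How high is the saddle point between these two structures? And how far does that number differ from one level of theory to the next?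

Before any number, here are the ground rules: the level is B3LYP-D3(BJ)/def2-SVP in the gas phase and the energies are given in electronic energy, unless something else is named; a barrier is counted from the reactant at its lowest located minimum. The saddle point and the minima on both sides were optimised at B3LYP-D3(BJ)/def2-SVP, and every other level you meet in this case is a single point on those geometries.

What does the geometry's own level give? The calculation finds a barrier in electronic energy above the reactant at its lowest located minimum at B3LYP-D3(BJ)/def2-SVP in the gas phase that comes to 21.2 kcal/mol. And the two sides of the step? Between them you have a 0.4 kcal/mol reaction energy in electronic energy between the separate, relaxed molecules of the two sides at B3LYP-D3(BJ)/def2-SVP in the gas phase.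

Now change only the basis set. For the step you then get a barrier in electronic energy above the reactant at its lowest located minimum at B3LYP-D3(BJ)/def2-TZVP//B3LYP-D3(BJ)/def2-SVP in the gas phase that comes to 20.9 kcal/mol. The two sides come out with a 0.2 kcal/mol reaction energy in electronic energy between the separate, relaxed molecules of the two sides at B3LYP-D3(BJ)/def2-TZVP//B3LYP-D3(BJ)/def2-SVP in the gas phase. How does that stand against the starting point? In electronic energy in the gas phase, the change from B3LYP-D3(BJ)/def2-SVP to B3LYP-D3(BJ)/def2-TZVP//B3LYP-D3(BJ)/def2-SVP moves the barrier, counted from the reactant at its lowest located minimum, by 0.3 kcal/mol, which counts as about the same.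

Next, keep that basis set and take a different functional. Here the step has a barrier in electronic energy above the reactant at its lowest located minimum at PBE0-D3(BJ)/def2-TZVP//B3LYP-D3(BJ)/def2-SVP in the gas phase that comes to 21.2 kcal/mol. For the two sides, note a 0.4 kcal/mol reaction energy in electronic energy between the separate, relaxed molecules of the two sides at PBE0-D3(BJ)/def2-TZVP//B3LYP-D3(BJ)/def2-SVP in the gas phase. In electronic energy in the gas phase, the change from B3LYP-D3(BJ)/def2-SVP to PBE0-D3(BJ)/def2-TZVP//B3LYP-D3(BJ)/def2-SVP moves the barrier, counted from the reactant at its lowest located minimum, by 0.1 kcal/mol, which counts as about the same.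

What is left? One more functional, with three basis sets, so take them one at a time. Begin with the basis set you started from. You now read a barrier in electronic energy above the reactant at its lowest located minimum at ωB97X-D/def2-SVP//B3LYP-D3(BJ)/def2-SVP in the gas phase that comes to 24.1 kcal/mol. Beside it stands a 0.4 kcal/mol reaction energy in electronic energy between the separate, relaxed molecules of the two sides at ωB97X-D/def2-SVP//B3LYP-D3(BJ)/def2-SVP in the gas phase. In electronic energy in the gas phase, the change from B3LYP-D3(BJ)/def2-SVP to ωB97X-D/def2-SVP//B3LYP-D3(BJ)/def2-SVP raises the barrier, counted from the reactant at its lowest located minimum, by 2.9 kcal/mol.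

Then go to the second basis set of the same family. Write down a barrier in electronic energy above the reactant at its lowest located minimum at ωB97X-D/def2-TZVP//B3LYP-D3(BJ)/def2-SVP in the gas phase that comes to 23.9 kcal/mol. The two sides have a 0.2 kcal/mol reaction energy in electronic energy between the separate, relaxed molecules of the two sides at ωB97X-D/def2-TZVP//B3LYP-D3(BJ)/def2-SVP in the gas phase. In electronic energy in the gas phase, the change from B3LYP-D3(BJ)/def2-SVP to ωB97X-D/def2-TZVP//B3LYP-D3(BJ)/def2-SVP raises the barrier, counted from the reactant at its lowest located minimum, by 2.7 kcal/mol.

And the third basis set, the one from another family? The step comes with a barrier in electronic energy above the reactant at its lowest located minimum at ωB97X-D/6-311+G(d,p)//B3LYP-D3(BJ)/def2-SVP in the gas phase that comes to 23.5 kcal/mol. Its two sides carry a 0.1 kcal/mol reaction energy in electronic energy between the separate, relaxed molecules of the two sides at ωB97X-D/6-311+G(d,p)//B3LYP-D3(BJ)/def2-SVP in the gas phase. In electronic energy in the gas phase, the change from B3LYP-D3(BJ)/def2-SVP to ωB97X-D/6-311+G(d,p)//B3LYP-D3(BJ)/def2-SVP raises the barrier, counted from the reactant at its lowest located minimum, by 2.3 kcal/mol.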